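`C[SiH:1](C)[CH2:3]/[CH:5]=[CH:6]/OC(F)(F)F`

Si1 carries two methyl groups and one hydrogen, and its fourth bond goes to C3, a methylene carbon. C3 is joined to C5, and C5 and C6 share the double bond of `C[SiH:1](C)[CH2:3]/[CH:5]=[CH:6]/OC(F)(F)F`, which is drawn as the E isomer. C5 and C6 each hold one hydrogen, and C6 also holds the oxygen of a trifluoromethoxy group, whose carbon bears three fluorines. The reacting atoms are easiest to follow in the labelled structure, `C[SiH:1](C)[CH2:3]/[CH:5]=[CH:6]/OC(F)(F)F`. There the three carbons C3, C5 and C6 form a chain, with silicon at one end and the oxygen substituent at the other. The molecule is an open chain with no ring, and it carries no formal charge.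

The reaction, `C[SiH:1](C)[CH2:3]/[CH:5]=[CH:6]/OC(F)(F)F>>C[SiH:1](C)[C@H:6](OC(F)(F)F)[CH:5]=[CH2:3]`, moves the silicon from one end of that chain to the other. Si1-C6 forms and Si1-C3 breaks, while C3-C5 rises to a double bond and C5-C6 drops to a single bond, all in the same step. No hydrogen moves, and reactant and product are isomers. The product is `[CH2:3]=[CH:5][C@@H:6](OC(F)(F)F)[SiH:1](C)C`. In it, C6 carries four different groups: the silicon with its two methyl groups and its hydrogen, the trifluoromethoxy group, the carbon C5, and one hydrogen. This new stereocentre is drawn with a defined configuration. C3, the methylene carbon that held silicon in the reactant, is now the terminal carbon of a vinyl group, and C5, still with its one hydrogen, is the inner carbon of that group. The trifluoromethoxy group stays on C6 throughout, so in the product silicon and oxygen sit on the same carbon.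

For this reaction's class there is a card, counted over 33 reactions that we computed ourselves; as drawn, each is a 1,3-silyl shift of an allylsilane, and each has a path that joins its two ends; all of them start from an (E)- or (Z)-3-substituted allylsilane with three hydrogens on silicon, an (E)-3-substituted allyldimethylsilane, or an (E)-crotylsilane with two hydrogens and an aryl or tert-butyl group on silicon; the card was counted without this reaction, of which the same holds. At ωB97M-V/def2-TZVP//B3LYP-D3(BJ)/def2-SVP in the gas phase, all energies are electronic; a barrier counts from the minimum at the reactant end of the path. Eight of ten barriers of the card lie between 45.4 kcal/mol and 49.9 kcal/mol; the median, 47.1 kcal/mol, is the estimate for this reaction. As an estimate for a member left out, the median of the others has a mean absolute error of 1.8 kcal/mol; for 76% of the members it lies within two kcal/mol. This reaction's calculated barrier is 51.5 kcal/mol. Against the card's middle eight tenths this barrier lies over the span's upper end. At 4.4 kcal/mol too low, the estimate's miss is larger than the card's mean error of 1.8 kcal/mol. At the saddle point, for Si1-C6 the card's middle eight tenths run from 2.29 Å to 2.40 Å; the median of all, 2.36 Å, is the estimate; the calculated length, 2.35 Å, lies 0.01 Å from it; for Si1-C3 the card's middle eight tenths run from 2.33 Å to 2.49 Å; the median of all, 2.37 Å, is the estimate; the calculated length, 2.38 Å, lies 0.01 Å from it. The saddle point is central, judged by how far the bond changes have come.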